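The forecaster had the drawings and the list of bonds that change, and nothing else: no energy, no length and no charge from any calculation. What can be seen is this reaction: `C[C:9]1=[C:5](c2ccc(Cl)cc2)[C@H:7]2CC[C@@H:8]1[C:6]2=[O:4]>>C[C:9]1=[CH:8]CC[CH:7]=[C:5]1c1ccc(Cl)cc1.[C-:6]#[O+:4]`. As drawn, from left to right, this step is a cheletropic loss of carbon monoxide from a cyclic ketone to a diene.

Read the drawing atom by atom. C6 carries the oxygen O4 and bridges C7 and C8. A two-carbon chain links C7 and C8 on one side, and on the other side they are linked through C5 and C9, which share a double bond. C5 bears the chlorophenyl group and C9 bears the methyl group. C7-C6 and C8-C6 break, C7-C5 and C9-C8 rise to double bonds, C5-C9 drops to a single bond, and C6-O4 ends as the triple bond of carbon monoxide. What a drawing cannot say is how high the pass is, how stretched those two bonds are at its top, and where along the way the top lies. All three had to be estimated.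

The forecaster reasoned that the loss should be strongly driven, with carbon monoxide as an excellent leaving fragment and a diene conjugated with the aryl ring. It also thought that the aryl group would help the alkene carbons accept electron density in the transition state. It expected a barrier below that of an unsubstituted parent cage. In the forecaster's view a strongly exergonic step with such a barrier should have an early transition state. The forecaster argued that the aryl group on C5 should stabilise new unsaturation on the C7 side better than the methyl group would on the C8 side. It expected C7-C6 to be slightly longer than C8-C6 at the transition state.

The first thing to pin down is the height of the pass. Before any energy can be weighed, its terms must be fixed: barriers are counted from the minimum at the reactant end of the path; unless something else is named they are given in free energy (low modes after Grimme, 1 M), in the gas phase, at B3LYP-D3(BJ)/def2-TZVP//B3LYP-D3(BJ)/def2-SVP. Does the height hang on the choice of method? The barrier in free energy (low modes after Grimme, 1 M) above the minimum at the reactant end of the path in the gas phase, always with the saddle point and the minima on both sides as optimised at B3LYP-D3(BJ)/def2-SVP, comes to 34.5 kcal/mol at B3LYP-D3(BJ)/def2-SVP, 35.0 kcal/mol at M06-2X/6-311+G(d,p), 41.4 kcal/mol at PBE0-D3(BJ)/def2-SVP, 39.7 kcal/mol at ωB97X-D/def2-TZVP and 31.6 kcal/mol at B3LYP-D3(BJ)/def2-TZVP. The blind forecast of 18.0 kcal/mol for the barrier in free energy (low modes after Grimme, 1 M) above the minimum at the reactant end of the path at B3LYP-D3(BJ)/def2-TZVP//B3LYP-D3(BJ)/def2-SVP in the gas phase was 13.6 kcal/mol too low.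

A sceptic next asks what the step yields. Its balance comes to a -0.2 kcal/mol reaction energy in free energy (low modes after Grimme, 1 M) between the minima at the two ends of the path at B3LYP-D3(BJ)/def2-TZVP//B3LYP-D3(BJ)/def2-SVP in the gas phase. At this level and between these minima, the step is less exergonic than the strongly driven loss that the forecaster expected.

Is the top a genuine saddle point on a single path? The optimised structure has a single imaginary frequency of 485i cm-1, and along the path the bonds change in one stage.

Then the geometry, starting from the two bonds that must go. The cage begins with C7-C6 at 1.54 Å at the reactant end of the path and C8-C6 at 1.54 Å. The first of them, at the saddle point, appears as C7-C6 at 2.11 Å at the transition state. The forecast of 2.10 Å for C7-C6 was 0.01 Å too short, which counts as a hit. Its partner on the other bridgehead appears as C8-C6 at 2.10 Å. The forecast of 2.00 Å for C8-C6 was 0.10 Å too short, which counts as a hit.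

Lengths alone leave open how the motion across the top is shared. Of the stretching of the two breaking bonds in the imaginary mode, C7-C6 makes up 48%.

What remains is the question of where on the way the top lies, and that needs a measure of bonding. For this purpose, charges are IAO charges and bond orders are Wiberg bond orders in the IAO basis, at B3LYP-D3(BJ)/def2-SVP. The two bonds to the departing carbon show C7-C6 with a bond order of 0.39 at the transition state and C8-C6 with a bond order of 0.40. The three bonds of the ring that must reorganise stand at C7-C5 with a bond order of 1.35, C9-C8 with a bond order of 1.37 and C5-C9 with a bond order of 1.33. The departing fragment itself has C6-O4 with a bond order of 2.21. For its carbon the calculation has 0.40 e on C6 at the reactant end of the path and 0.18 e on C6 at the transition state.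

Do the two bonds to that carbon move as a pair? Along the path C7-C6 and C8-C6 change together, and the bond orders yield a synchronicity of 0.99 at the transition state.

How much of the way has been covered at the top? C7-C6 has covered 58% of the way to its product bond order at the transition state, and C8-C6 has covered 57% of the way to its product bond order. The two breaking bonds have made 57% of their change in bond order on average. The blind forecast that the transition state would be early does not hold: this is a central transition state.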